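`C[Si](C)(C)[N:9]=[N+:4]=[N-:8].N#C[C:3](C#N)=[CH2:1]>>C[Si](C)(C)[N:9]1[N:4]=[N:8][CH2:1][C:3]1(C#N)C#N`

`N#CC[N:9]=[N+:4]=[N-:8].N#C[C:3](C#N)=[CH2:1]>>N#CC[N:9]1[N:4]=[N:8][CH2:1][C:3]1(C#N)C#N`

The two reactions drawn here belong to one class: read from left to right, each is a 1,3-dipolar cycloaddition of an azide to an alkene.

What stays the same in both reactions is the alkene, `N#C[C:3](C#N)=[CH2:1]`, and the three-nitrogen chain of the azide. In the alkene, C3 carries two cyano groups and is double-bonded to C1, a methylene end. In the azide, N9 bears the substituent, N4 is the central nitrogen with the formal positive charge, and N8 is the terminal nitrogen with the formal negative charge. Two new bonds join the partners: N9-C3 forms and N8-C1 forms. Neither reaction as drawn breaks a bond outright; N9-N4 drops to a single bond and C3-C1 drops to a single bond, while N4 and N8 are joined by a double bond in the drawn product. The one group that is changed sits on N9. In the trimethylsilyl member, `C[Si](C)(C)[N:9]=[N+:4]=[N-:8]`, N9 is bonded to a silicon atom bearing three methyl groups; in the cyanomethyl member, `N#CC[N:9]=[N+:4]=[N-:8]`, N9 is bonded to a methylene carbon bearing a cyano group. N9 acquires a new bond in both reactions, so the changed group stands directly on a reacting atom. The products, `C[Si](C)(C)[N:9]1[N:4]=[N:8][CH2:1][C:3]1(C#N)C#N` for the trimethylsilyl member and `N#CC[N:9]1[N:4]=[N:8][CH2:1][C:3]1(C#N)C#N` for the cyanomethyl member, each contain a five-membered ring of N9, N4, N8, C1 and C3, with two cyano groups on C3 and the changed group on N9.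

The numbers compared are barriers at B3LYP-D3(BJ)/def2-SVP in the gas phase; the geometries come from B3LYP-D3(BJ)/def2-SVP for both kinds of energy, the harmonic frequencies from the same level; which barrier is the lower is said only for gaps over 1.0 kcal/mol; the two barriers have the same kind of zero: the separated molecules; the free energies are for 298.15 K, each molecule taken as an ideal gas at 1 atm; two freely moving molecules have become one body at the saddle point, which trades translation and rotation for vibration, and the free energy counts this trade where the electronic energy does not.

In electronic energy one finds a barrier of 10.4 kcal/mol for the trimethylsilyl member and of 13.2 kcal/mol for the cyanomethyl member, a gap of 2.8 kcal/mol with the trimethylsilyl member as the lower.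

In free energy the calculation gives 24.9 kcal/mol for the trimethylsilyl member and 26.3 kcal/mol for the cyanomethyl member; between the two lies a gap of 1.4 kcal/mol, the trimethylsilyl member being the lower.

From electronic energy to free energy the trimethylsilyl member's barrier moves by +14.5 kcal/mol and the cyanomethyl member's by +13.1 kcal/mol; the gap between the two, counted as the cyanomethyl member's barrier less the trimethylsilyl member's, changes from +2.8 kcal/mol to +1.4 kcal/mol, by 1.4 kcal/mol.

Across 490 counted pairs of 505 reactions in this class, 13.8 kcal/mol is the median size of a barrier's move and 0.5 kcal/mol that of a gap's; eight of ten gaps move by 1.0 kcal/mol or less; of the 278 pairs whose gap is called in electronic energy, the order in free energy is the same in 222, the reverse in none and too close to call in 56; this pair is among those counted.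

For a further pair of this class, the gap in free energy is usually found within 1.0 kcal/mol of the gap in electronic energy; a single barrier is another matter: its median move, 13.8 kcal/mol, is at least twice the gap's, 0.5 kcal/mol; the 1.0 kcal/mol comes from the spread of the gaps' moves and says nothing of the error of the harmonic treatment.

This pair's own move of the gap, 1.4 kcal/mol, lies beyond the 1.0 kcal/mol that covers eight cases of ten; the trimethylsilyl member has the lower barrier in electronic energy and in free energy alike: the order holds.

How often such an estimate holds was counted on some computed cases of the class; for further cases it may hold less often.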